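Here is today's case, so read it with me from left to right: `C[N:3]=[N+:1]=[N-:2].CCO[C:7]1=[CH:9]CCC1>>CCO[C@@:7]12CCC[C@@H:9]1[N:3](C)[N:1]=[N:2]2`.

The forecaster thought of the ethoxy group on C7 at once: it should push electron density toward C9. Before we follow that thought, let us name what is on the board.

As drawn, from left to right, this step is a 1,3-dipolar cycloaddition of an azide to an alkene.

Partner A is `C[N:3]=[N+:1]=[N-:2]`, which bears N1, N2 and N3, and partner B is `CCO[C:7]1=[CH:9]CCC1`, which bears C7 and C9.

Read the drawing with me. N3 carries the methyl group, N2 is the terminal nitrogen, and C7 bears the ethoxy group inside a ring of five carbons. Two bonds form, N3-C9 and N2-C7, and C9-C7 and N1-N3 each drop to a single bond. The new ring holds N1, N2, N3, C7 and C9, five atoms in all.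

Now back to the forecaster, who had only these structures to go on. The forecaster reasoned that C9 would be the nucleophilic carbon and that C7 could stabilise positive charge. It reasoned that N2 would be the electrophilic end of the azide, and that N3 would be the nucleophilic end. The forecaster judged that pairing N3 with C9 and N2 with C7 would be a mismatch. What should that do to the barrier? The forecaster concluded that this path would be the more costly one. It expected the entropy loss of joining two molecules to add to the cost.

And the geometry? The forecaster expected N3-C9 to be the more advanced bond, because C9 would carry the electron density and N3 would approach the less substituted carbon. It expected N2-C7 to trail, at a carbon that would become fully substituted. Both bonds should still stand clear of their final single-bond lengths, and the transition state should sit central along the path.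

Now you can open the calculation. For all the energies that follow, the level is ωB97M-V/def2-TZVP//B3LYP-D3(BJ)/def2-SVP in the gas phase, the energies are given in free energy (low modes after Grimme, 1 M) and a barrier is counted from the complex of the two partners, unless something else is named.

How high is the barrier? Level after level on the same structures (the saddle point and the minima on both sides, from B3LYP-D3(BJ)/def2-SVP), the barrier in free energy (low modes after Grimme, 1 M) above the complex of the two partners in the gas phase reads 22.7 kcal/mol at B3LYP-D3(BJ)/def2-SVP, 27.0 kcal/mol at M06-2X/6-311+G(d,p), 26.7 kcal/mol at ωB97X-D/def2-SVP, 29.0 kcal/mol at ωB97X-D/def2-TZVP and 26.9 kcal/mol at ωB97M-V/def2-TZVP. The blind forecast of 30.0 kcal/mol for the barrier in free energy (low modes after Grimme, 1 M) above the complex of the two partners at ωB97M-V/def2-TZVP//B3LYP-D3(BJ)/def2-SVP in the gas phase turned out 3.1 kcal/mol too high.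

Where does the step end? The two ends of the path are separated by a -26.0 kcal/mol reaction energy between the minima at the two ends of the path, in free energy (low modes after Grimme, 1 M) at ωB97M-V/def2-TZVP//B3LYP-D3(BJ)/def2-SVP in the gas phase.

Let us go back to the saddle point, which has a single imaginary frequency of 392i cm-1. Take the bond at C9 in the optimised structure, with N3-C9 measuring 2.16 Å at the transition state. The forecast of 2.12 Å for N3-C9 turned out 0.04 Å too short, which counts as a hit.

Now look across the ring, where the calculation has N2-C7 measuring 2.22 Å. The forecast of 2.30 Å for N2-C7 turned out 0.08 Å too long, which counts as a hit.

For scale, keep beside these N3-C9 measuring 1.46 Å at the product end of the path and N2-C7 measuring 1.49 Å.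

What about the orbitals of the two partners? The gap from the HOMO of partner B to the LUMO of partner A at B3LYP-D3(BJ)/def2-SVP, 4.9 eV, is smaller than the gap from the HOMO of partner A to the LUMO of partner B at B3LYP-D3(BJ)/def2-SVP, 8.0 eV.

Before you read any bond order or charge, note the convention: the charges are IAO charges and the bond orders are of Wiberg's kind, in the IAO basis, at B3LYP-D3(BJ)/def2-SVP.

Which way has charge moved between the partners? At the saddle point, partner B has given up 0.11 e of charge at the transition state.

And how far have the new bonds come? The transition state has an N3-C9 bond order of 0.31 at the transition state and an N2-C7 bond order of 0.30. On average the two forming bonds stand at 32% of their change in bond order. The blind forecast that the transition state would be central does not hold: the transition state is early.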